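`[H]/[N:9]=[C:5](\C)[CH:4]([NH:1]C)[CH2:7]C`

A ring of six atoms at the saddle point, running C5, C7, C4, N1, H1, N9 and back to C5, holds the bonds that change in `[H]/[N:9]=[C:5](\C)[CH:4]([NH:1]C)[CH2:7]C>>C[C:5]([NH2:9])(/[CH:4]=[N:1]/C)[CH2:7]C`. The bonds that change in this step: a carbon-carbon bond forms, a hydrogen-nitrogen bond forms, a carbon-carbon bond breaks, a hydrogen-nitrogen bond breaks, a carbon-nitrogen single bond becomes a double bond and a carbon-nitrogen double bond becomes a single bond; the members of its class, steps that start from one molecule, drawn from two public data sets and recomputed here, share this pattern. In the steps of one class the same bonds change and the same ones share an atom; the members have at most 10 non-hydrogen atoms.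

The reactant is an open-chain imine with a second nitrogen atom in an amine group. C5, the imine carbon, carries a methyl group and is bonded to C4 and, by the double bond, to N9, which bears one hydrogen. C4 is a saturated carbon bearing one hydrogen, the amine nitrogen N1 and C7. C7 is the methylene end of an ethyl group. N1 bears a methyl group and H1.

The ethyl group changes carbon: the C7-C4 bond breaks and the C5-C7 bond forms. H1 changes nitrogen: the N1-H1 bond breaks and the N9-H1 bond forms. The C4-N1 bond rises to a double bond and the C5-N9 bond drops to a single bond. The product has a new imine group at C4 and N1, with one hydrogen on C4. C5 is now a saturated carbon bearing the methyl group, the ethyl group, C4 and an amino group, whose nitrogen N9 bears two hydrogens.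

In this class one molecule passes through the saddle point; its barriers here are measured from the minimum at the reactant end of the path, at B3LYP-D3(BJ)/def2-SVP, gas phase, on that level's own geometries and harmonic frequencies. The zero-point energy is the vibrational energy left at absolute zero; the saddle point's share less the starting point's is added to the electronic barrier. The electronic barrier of this step, 54.0 kcal/mol, becomes 50.6 kcal/mol with zero-point energy: the correction amounts to -3.4 kcal/mol. Counted over 39 of the class's steps, the correction has a median of -3.5 kcal/mol; the middle four fifths reach from -4.8 kcal/mol to -2.6 kcal/mol; the step told here lies inside that range. A margin of 1.3 kcal/mol around the electronic barrier less 3.5 kcal/mol took in at least four in five of these steps: keep it for a further step. Applied here the rule yields 50.5 kcal/mol, the calculation 50.6 kcal/mol; that leaves 0.1 kcal/mol, which is inside the margin.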